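`CC(C)[C:1]1=[C:3](C(F)(F)F)[CH2:2][N:7]=[N:5][CH2:6]1`

C2-N7 and C6-N5 are the two bonds that have to break in `CC(C)[C:1]1=[C:3](C(F)(F)F)[CH2:2][N:7]=[N:5][CH2:6]1>>CC(C)[C:1]([C:3](C(F)(F)F)=[CH2:2])=[CH2:6].[N:7]#[N:5]`. The step drawn here, read from left to right, is a retro-Diels-Alder loss of dinitrogen from a 3,6-dihydropyridazine to a diene. The reactant, `CC(C)[C:1]1=[C:3](C(F)(F)F)[CH2:2][N:7]=[N:5][CH2:6]1`, is a six-membered ring of four carbons and two nitrogens. In this ring C1 carries the isopropyl group and C3 the trifluoromethyl group, and a double bond joins these two carbons. Neither C1 nor C3 bears a hydrogen. C2 and C6 are ring methylene carbons, each bonded to one nitrogen: C2 to N7, C6 to N5. N5 and N7 are joined to each other by a double bond. The product side holds two separate molecules, the open-chain diene `[CH2:6]=[C:1]([C:3](=[CH2:2])C(F)(F)F)C(C)C` and dinitrogen, `[N:7]#[N:5]`. No pair of atoms that stands apart in the reactant is bonded in the products. C2-C3 rises to a double bond, C1-C6 rises to a double bond, and C3-C1 drops to a single bond. N5-N7 is the triple bond of dinitrogen on the product side. In the diene, C2 and C6 are the two methylene ends, each with two hydrogens. The two levels differ in how the energy is computed, not in the structures: the geometries are those of B3LYP-D3(BJ)/def2-SVP; reaction energies are differences between the separate, relaxed molecules of the two sides; the energies are electronic, in the gas phase. The reaction energy of this step is -27.9 kcal/mol at B3LYP-D3(BJ)/def2-SVP, -33.9 kcal/mol at B3LYP-D3(BJ)/def2-TZVP; that is a shift of -6.0 kcal/mol. Over 345 counted steps of this class, the median shift is -6.1 kcal/mol, with eight of ten between -6.6 kcal/mol and -5.5 kcal/mol; this step is among those counted and lies inside that span. On a further step of the class, its reaction energy at B3LYP-D3(BJ)/def2-SVP less 6.1 kcal/mol stands for the one at B3LYP-D3(BJ)/def2-TZVP, with a margin of 0.6 kcal/mol, as far as that span reaches from the median; the margin tells how well the one level can stand in for the other in this class, not how accurate either is. Worked on this step, -27.9 kcal/mol less 6.1 kcal/mol makes -34.0 kcal/mol, where B3LYP-D3(BJ)/def2-TZVP gives -33.9 kcal/mol, 0.1 kcal/mol away, inside the margin.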